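`C/[C:2](C1CC1)=[S+:6]\[O-:5].c1coc([C:8]#[CH:3])n1`

The ring of atoms in which the bonds change has five members at the saddle point, C2, S6, O5, C8 and C3, and it belongs to this reaction: `C/[C:2](C1CC1)=[S+:6]\[O-:5].c1coc([C:8]#[CH:3])n1>>C[C@:2]1(C2CC2)[S:6][O:5][C:8](c2ncco2)=[CH:3]1`.

As drawn, from left to right, this step is a 1,3-dipolar cycloaddition of a sulfine (a thiocarbonyl oxide) to an alkyne.

What are the two molecules? The left one, `C/[C:2](=[S+:6]\[O-:5])C1CC1`, holds the chain C2, S6, O5. C2 is double-bonded to S6, which carries a formal positive charge. O5 is single-bonded to S6 and carries a formal negative charge. The right one, `[CH:3]#[C:8]c1ncco1`, is a terminal alkyne, with its triple bond between C8 and C3.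

Which bonds form? There are two. C2-C3 joins the sulfine carbon to the terminal carbon of the alkyne. O5-C8 joins the sulfine oxygen to the inner carbon of the alkyne. Each of these new bonds links one partner to the other, and no bond is drawn as breaking.

What becomes of the bonds already present? C2-S6 drops to a single bond. C3-C8 is drawn triple on the left of the arrow and double on the right. S6-O5 is drawn single on both sides.

What does the product look like? The structure `C[C@@:2]1(C2CC2)[CH:3]=[C:8](c2ncco2)[O:5][S:6]1` has a five-membered ring and carries no formal charges. Going round that ring, the atoms are C2, C3, C8, O5 and S6, and the one double bond of the ring lies between C3 and C8.

What sits on the sulfine carbon? C2 bears a methyl group and a cyclopropyl group, and it has no hydrogen. The cyclopropyl group is a ring of three carbons. In the product, C2 has four different neighbours: the methyl group, the cyclopropyl group, S6 and C3. It is drawn there as a stereocentre.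

What sits on the alkyne carbons? C3 bears one hydrogen and no other group. C8 bears an oxazole ring, attached through the ring carbon that stands between the ring oxygen and the ring nitrogen. That oxazole is a five-membered ring, and it is drawn unchanged on both sides of the arrow.

What sits on the remaining two reacting atoms? S6 has C2 and O5 as its only neighbours, and O5 is bonded to S6 alone in the left-hand structure. Neither atom bears a substituent.

A bond's progress is the share made of its change in Wiberg bond order from end to end of the path; the energies, electronic, in the gas phase, at B3LYP-D3(BJ)/def2-SVP, count from the complex of the two partners. 23.3 kcal/mol is the barrier, -51.2 kcal/mol the reaction energy. The saddle point in numbers: C2-C3 2.09 Å (bond order 0.41) and O5-C8 2.34 Å (bond order 0.21).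

There the two forming bonds have come 30% of their way on the mean; in its class, 405 steps computed alike, the median is 30% and eight of ten lie between 28% and 31%: this step lies at that median. Halved at the median of their reaction energies, -57.5 kcal/mol, these steps show a median of 29% at the saddle points of the more downhill half and of 30% in the other half: within a point of each other: in this class the two halves do not part; this step is of the less downhill half. Three classes computed alike, in the order of their median reaction energies, each with that median and with the median of how far the bonds have come at its saddle points: this step's class, 405 steps: -57.5 kcal/mol, 30%; a transfer of two hydrogens from an amine borane to an imine, 36 steps: -19.1 kcal/mol, 38%; a cheletropic loss of carbon monoxide from a cyclic ketone to a diene, 333 steps: +28.4 kcal/mol, 58%. In this step's class the bonds have come within 2 points of the class's median in eight of ten or more of the steps: so much to allow for on a next step of the class. The def2-SVP basis is too small for the bonds of oxidised sulfur. With the geometries unchanged, a better level, ωB97M-V/def2-TZVP, gives this step a barrier of 29.8 kcal/mol and a reaction energy of -44.6 kcal/mol. At ωB97M-V/def2-TZVP the median reaction energy for this step's class would be about -50 kcal/mol in place of -57.5 kcal/mol.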